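How high is the barrier for this step, and how long are the two changing bonds at the transition state: `c1cc([C@H:5]2CC(c3c(cccc32)N2CCCC2)=O)ccc1.[O:3][N:2]1C(c2ccccc2C1=O)=O>>c1ccc([C:5]2c3c(c(N4CCCC4)ccc3)C(C2)=O)cc1.[OH:3][N:2]1C(=O)c2c(cccc2)C1=O`?

The forecaster thought that C5 was doubly benzylic and that its C5-H5 bond should be quite weak. The forecaster was shown the structures, the bonds that change, the method and the questions, and no number. The reaction is a hydrogen atom transfer to the phthalimide N-oxyl radical. Read off the drawing, C5-H5 breaks and H5-O3 forms, so C5 is left as a carbon radical and O3 bears the former H5 in the product.

Now take the barrier as the forecaster did. It reasoned that the phenyl ring and the fused ring could both share the spin in the carbon radical. The forecaster judged the oxyl radical strongly electrophilic and the pyrrolidine-bearing ring electron-rich. Charge transfer to the radical should then give some polar stabilisation at the saddle point. Twisting the aryl groups toward planarity should cost some energy against this. The forecaster argued that dispersion and stacking should bind the two aromatic partners, and that the transition state might keep only part of that gain. The forecaster concluded that a weak bond should lower the barrier and that the bound partners should offset some of that benefit.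

For the geometry, the forecaster expected C5-H5 to be only moderately stretched at the saddle point. The forecaster assumed an oxygen-hydrogen bond to be inherently shorter than a carbon-hydrogen bond. The two distances at the saddle point should therefore be nearly equal, with H5-O3 slightly the longer.

Let us turn to the calculation. The source of both geometries and energies is OrbMol v2, which is a neural network potential. The potential imitates ωB97M-V with def2-TZVPD. Each electronic energy carries a correction from a small network trained on related steps at the potential's target DFT level. The measure is gas-phase electronic energy, from the complex of the two partners. The step as a whole carries a -0.9 kcal/mol reaction energy, between the two end minima, with the products still together as one complex. For its height, the computation finds a 20.0 kcal/mol barrier, and the blind forecast of 10.0 kcal/mol for the barrier ended up 10.0 kcal/mol too low. The start is one located arrangement of the partners, in one conformer, which need not be the lowest.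

The neighbouring bond on O3 has an N2-O3 separation of 1.25 Å at the path's start, an N2-O3 distance of 1.31 Å at the saddle point and an N2-O3 distance of 1.36 Å at the path's product end. The bond that breaks comes next, with C5-H5 at 1.09 Å at the path's start. Next to it stands a C5-H5 distance of 1.28 Å at the saddle point, and the forecast of 1.27 Å for C5-H5 turned out 0.01 Å too short. Turn then to the bond that forms, with an H5-O3 separation of 0.97 Å at the path's product end. Beside it the calculation sets an H5-O3 distance of 1.28 Å at the saddle point, and the guess of 1.28 Å for H5-O3 turned out right to the printed digit. Zero-point energy is not part of the electronic energies, and a hydrogen moves in this step.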